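`C[O:9][C:8][CH2:4]c1ccccc1Cl`

A: H4-C8 has to form and H4-C4 has to break in `C[O:9][C:8][CH2:4]c1ccccc1Cl>>C[O:9]/[CH:8]=[CH:4]\c1ccccc1Cl`. The step drawn here, read from left to right, is a 1,2-shift of hydrogen in a singlet carbene.

B: What sits on the two reacting carbons?

A: On the left, C8 is the carbene carbon, with two bonds, one to O9 and one to C4. C4 carries the chlorophenyl ring, H4 and one further hydrogen. On the right, C8 holds the former H4 and O9, and C4-C8 rises to a double bond. The methyl group stays on O9, and the chlorine stays on the ring. O9-C8 is drawn single on both sides.

B: How long are the two bonds to H4 at the saddle point?

A: The optimised structure has 1.32 Å for H4-C8 and 1.33 Å for H4-C4 at the transition state. For scale, the two ends of the path offer an H4-C4 distance of 1.10 Å at the reactant end of the path and an H4-C8 distance of 1.09 Å at the product end of the path.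

B: And how far has each bond come?

A: By bond order is meant the Wiberg bond order in the IAO basis, by charge the IAO charge, at B3LYP-D3(BJ)/def2-SVP. H4-C8 has made 46% of its change in bond order at the transition state, and H4-C4 has made 51% of its change in bond order. Along the path as a whole, the saddle point is central, and along the path the bonds change in one stage.

B: What about the bonds around the migrating hydrogen? What do C4-C8 and O9-C8 carry at that point?

A: The calculation assigns a C4-C8 bond order of 1.43 at the transition state and an O9-C8 bond order of 1.23.

B: Which atoms give up electrons as the hydrogen crosses? Does H4 travel with charge on it?

A: For the hydrogen itself, the calculation has a charge of 0.14 e on H4 at the reactant end of the path and a charge of 0.24 e on H4 at the transition state. The carbon it leaves shows a charge of -0.30 e on C4 at the reactant end of the path and a charge of -0.22 e on C4 at the transition state. The carbon it reaches shows a charge of -0.01 e on C8 at the reactant end of the path and a charge of -0.09 e on C8 at the transition state.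

B: How high is the climb to that saddle point, and how much does the height depend on the functional and the basis set?

A: Barriers are counted from the reactant at its lowest located minimum; unless something else is named they are given in electronic energy, in the gas phase, at ωB97M-V/def2-TZVP//B3LYP-D3(BJ)/def2-SVP. Across the methods, on the geometries optimised at B3LYP-D3(BJ)/def2-SVP, the saddle point's and those of the minima on both sides, the barrier in electronic energy above the reactant at its lowest located minimum in the gas phase comes to 22.3 kcal/mol at B3LYP-D3(BJ)/def2-SVP, 23.5 kcal/mol at B3LYP-D3(BJ)/def2-TZVP, 23.6 kcal/mol at M06-2X/6-311+G(d,p), 21.3 kcal/mol at PBE0-D3(BJ)/def2-TZVP and 23.9 kcal/mol at ωB97M-V/def2-TZVP.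

B: Does a continuum medium change the height?

A: Going from the gas phase to the SMD (solvation model based on density) continuum model of acetonitrile at B3LYP-D3(BJ)/def2-SVP, in electronic energy, moves the barrier, counted from the reactant at its lowest located minimum, by 0.4 kcal/mol, which counts as about the same. For the other medium, going from the gas phase to the SMD (solvation model based on density) continuum model of toluene at B3LYP-D3(BJ)/def2-SVP, in electronic energy, moves the barrier, counted from the reactant at its lowest located minimum, by 0.4 kcal/mol, which counts as about the same.

B: Where does the step end, once H4 has settled on C8?

A: The step closes with a reaction energy of -48.8 kcal/mol in electronic energy between the separate, relaxed molecules of the two sides at ωB97M-V/def2-TZVP//B3LYP-D3(BJ)/def2-SVP in the gas phase.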